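I start with the bonds in `CO[C@@H:9]1[C:5](=O)[CH:8]=[C:7]1c1ccncc1>>CO/[CH:9]=[C:7](\c1ccncc1)[CH:8]=[C:5]=O`. C5-C9 has to break. No new bond has to be made. C9, C5, C8 and C7 make up a four-membered ring. C9 carries the methoxy group, C5 carries the carbonyl oxygen, and C7 carries the pyridine ring. With C5-C9 gone, the ring is an open chain. C8-C7 drops to a single bond. C5-C8 rises to a double bond. C7-C9 rises to a double bond. As drawn, from left to right, this step is an electrocyclic ring opening of a cyclobutenone to a vinylketene.

I take the saddle point and the minima on both sides from one optimisation at B3LYP-D3(BJ)/def2-SVP. Every other level here is a single point on those structures. How high is the saddle point? How far does that number differ from level to level? I fix my terms now: the level is B3LYP-D3(BJ)/def2-SVP in the gas phase, the energies are given in electronic energy and a barrier is counted from the reactant at its lowest located minimum, unless something else is named.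

At the geometry's own level, the ring opening has a barrier that comes to 21.5 kcal/mol in electronic energy above the reactant at its lowest located minimum at B3LYP-D3(BJ)/def2-SVP in the gas phase. I turn to the single points. The opening of the series assigns the step a barrier that comes to 22.2 kcal/mol in electronic energy above the reactant at its lowest located minimum at B3LYP/6-31G(d)//B3LYP-D3(BJ)/def2-SVP in the gas phase. The next level uses the same basis set and gives the step a barrier that comes to 22.1 kcal/mol in electronic energy above the reactant at its lowest located minimum at B3LYP-D3(BJ)/6-31G(d)//B3LYP-D3(BJ)/def2-SVP in the gas phase. The level that keeps the geometry's basis set brings a barrier that comes to 26.4 kcal/mol in electronic energy above the reactant at its lowest located minimum at ωB97X-D/def2-SVP//B3LYP-D3(BJ)/def2-SVP in the gas phase. Another name on my list carries a barrier that comes to 24.6 kcal/mol in electronic energy above the reactant at its lowest located minimum at M06-2X/6-311+G(d,p)//B3LYP-D3(BJ)/def2-SVP in the gas phase. The final level gives a barrier that comes to 25.2 kcal/mol in electronic energy above the reactant at its lowest located minimum at ωB97M-V/def2-TZVP//B3LYP-D3(BJ)/def2-SVP in the gas phase.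

Now the reaction energies, in the same order of levels. Where does the product stand against the reactant? The geometry's own level assigns a -2.6 kcal/mol reaction energy in electronic energy between the reactant and the product, each at its lowest located minimum at B3LYP-D3(BJ)/def2-SVP in the gas phase. The opening single point has a -0.5 kcal/mol reaction energy in electronic energy between the reactant and the product, each at its lowest located minimum at B3LYP/6-31G(d)//B3LYP-D3(BJ)/def2-SVP in the gas phase. Its neighbour on the list has a -0.7 kcal/mol reaction energy in electronic energy between the reactant and the product, each at its lowest located minimum at B3LYP-D3(BJ)/6-31G(d)//B3LYP-D3(BJ)/def2-SVP in the gas phase. I write down a 1.2 kcal/mol reaction energy in electronic energy between the reactant and the product, each at its lowest located minimum at ωB97X-D/def2-SVP//B3LYP-D3(BJ)/def2-SVP in the gas phase for the level on the geometry's basis set. The next entry is a -1.8 kcal/mol reaction energy in electronic energy between the reactant and the product, each at its lowest located minimum at M06-2X/6-311+G(d,p)//B3LYP-D3(BJ)/def2-SVP in the gas phase. The final entry is a -0.3 kcal/mol reaction energy in electronic energy between the reactant and the product, each at its lowest located minimum at ωB97M-V/def2-TZVP//B3LYP-D3(BJ)/def2-SVP in the gas phase.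

Now I set each barrier against the geometry's own level. I begin at the top of the list: with B3LYP-D3(BJ)/def2-SVP as the reference, B3LYP/6-31G(d)//B3LYP-D3(BJ)/def2-SVP moves the barrier, counted from the reactant at its lowest located minimum, by no more than 0.7 kcal/mol, in electronic energy in the gas phase: the two values count as about the same. For its neighbour, with B3LYP-D3(BJ)/def2-SVP as the reference, B3LYP-D3(BJ)/6-31G(d)//B3LYP-D3(BJ)/def2-SVP moves the barrier, counted from the reactant at its lowest located minimum, by no more than 0.6 kcal/mol, in electronic energy in the gas phase: the two values count as about the same. I take the level on the geometry's basis set next: with B3LYP-D3(BJ)/def2-SVP as the reference, ωB97X-D/def2-SVP//B3LYP-D3(BJ)/def2-SVP gives a barrier, counted from the reactant at its lowest located minimum, that is 4.9 kcal/mol higher, in electronic energy in the gas phase. Then the next entry: with B3LYP-D3(BJ)/def2-SVP as the reference, M06-2X/6-311+G(d,p)//B3LYP-D3(BJ)/def2-SVP gives a barrier, counted from the reactant at its lowest located minimum, that is 3.1 kcal/mol higher, in electronic energy in the gas phase. One level remains, and with B3LYP-D3(BJ)/def2-SVP as the reference, ωB97M-V/def2-TZVP//B3LYP-D3(BJ)/def2-SVP gives a barrier, counted from the reactant at its lowest located minimum, that is 3.7 kcal/mol higher, in electronic energy in the gas phase.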